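`Br[C:4]#[N+:7][O-:5].CO[C:3]1=[CH:6]C(=O)CCC1>>CO[C@@:3]12CCCC(=O)[C@@H:6]1[C:4](Br)=[N:7][O:5]2`

`[CH:4]#[N+:7][O-:5].CO[C:3]1=[CH:6]C(=O)CCC1>>CO[C@@:3]12CCCC(=O)[C@@H:6]1[CH:4]=[N:7][O:5]2`

Each of the two reactions drawn here, read from left to right, is a 1,3-dipolar cycloaddition of a nitrile oxide to an alkene.

Between the two structures one thing changes: the bromo member has a bromine atom on C4, and the hydrogen member has a hydrogen atom there. C4 is the carbon end of the nitrile oxide, a chain of three atoms: C4 is triple-bonded to N7, which carries a positive charge, and N7 is singly bonded to O5, which carries a negative charge. The partner is the same molecule in both members, a six-membered ring containing a ketone. Its double bond joins C3 and C6. C3 carries a methoxy group, and C6 stands next to the ketone carbon. Two bonds form in both members: C4-C6 and O5-C3. None is drawn as breaking. In the same step, C4-N7 drops to a double bond and C6-C3 drops to a single bond. The changed group sits directly on C4, an atom that gains a bond. Each product has a new five-membered ring made of C3, C6, C4, N7 and O5, fused to the six-membered ring through C3 and C6. In that new ring, C3 carries the methoxy group, and C4 still carries the bromine or hydrogen atom. The ketone and the three ring methylene groups are unchanged in the drawing.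

A gap is called only where it is larger than 1.0 kcal/mol; the geometries come from B3LYP-D3(BJ)/def2-SVP for both levels; the barriers are given in electronic energy, in the gas phase; either member's barrier starts from the separated molecules.

The bromo member comes to a barrier of 14.3 kcal/mol at B3LYP/def2-SVP, the hydrogen member to one of 17.1 kcal/mol; the gap is 2.8 kcal/mol, and the lower barrier is the bromo member's.

At B3LYP-D3(BJ)/def2-SVP, the bromo member has a barrier of 5.3 kcal/mol and the hydrogen member one of 9.9 kcal/mol: the two lie 4.6 kcal/mol apart, and the bromo member has the lower barrier.

From B3LYP/def2-SVP to B3LYP-D3(BJ)/def2-SVP the bromo member's barrier moves by -9.0 kcal/mol and the hydrogen member's by -7.2 kcal/mol; the gap between the two, counted as the hydrogen member's barrier less the bromo member's, changes from +2.8 kcal/mol to +4.6 kcal/mol, by 1.8 kcal/mol.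

Across 781 counted pairs of 884 reactions in this class, the sizes of the moves have these medians: 7.6 kcal/mol for a barrier, 0.5 kcal/mol for a gap; for eight of ten gaps the move is 1.2 kcal/mol or less; where the gap is called at B3LYP/def2-SVP, in 420 pairs, the order holds at B3LYP-D3(BJ)/def2-SVP in 353, turns in 8 and is too close to call in 59; this pair is one of those counted.

Turning to a further pair of the class, the estimate of the gap at B3LYP-D3(BJ)/def2-SVP is the gap at B3LYP/def2-SVP, to within 1.2 kcal/mol in eight cases of ten; a single barrier is another matter: its median move, 7.6 kcal/mol, is at least twice the gap's, 0.5 kcal/mol; how true either level is lies outside these numbers.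

For this pair the gap's move is 1.8 kcal/mol: beyond the 1.2 kcal/mol that covers eight cases of ten; and the order stands: the lower barrier is the bromo member's at B3LYP/def2-SVP and at B3LYP-D3(BJ)/def2-SVP.

How often such an estimate holds was counted on some computed cases of the class; for further cases it may hold less often.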